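On seeing the structures, the forecaster thought of a formyl migration along an allene skeleton. The reactant is `C=C=C(C)[C@@H](N)C=O` and the product is `C=C(C=O)/C(C)=C\N`; with labels the step reads `C=[C:6]=[C:2](C)[C@@H:1](N)[CH:3]=O>>C=[C:6]([CH:3]=O)/[C:2](C)=[CH:1]\N`. As drawn, the formyl carbon C3 is bonded to C1 in the reactant, the carbon that also bears the amino group. In the product C3 is bonded to C6, the central carbon of the allene unit. So C3-C1 breaks and C6-C3 forms. Between the two drawings C6-C2 drops to a single bond and C2-C1 rises to a double bond. The four reacting atoms, C1, C2, C6 and C3, form a ring of four at the transition state.

The forecaster reasoned that a carbon group shifting over three carbons should be costly, because the migrating carbon could not bind both termini well at once. It reasoned that the amino group on C1 would steady whatever character builds there as the old bond loosens. It thought that the carbonyl group on C3 could take up electron density, so that the migrating unit would contribute low-lying orbitals of its own. The forecaster judged these features to soften the cost, but it expected the bridging geometry to keep C3 distant from both partners and the barrier to remain considerable for that reason. On the position of the transition state, the forecaster argued that the stability of the conjugated product should pull the saddle point toward the reactant side. It also reasoned that the two changing bonds are of one kind and that the bridge would force both to be long and alike. Its guess was therefore a central transition state, and the breaking bond was expected to be slightly shorter than the forming one.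

The geometry comes next. At the saddle point the calculation gives C3-C1 at 2.01 Å and C6-C3 at 2.02 Å at the transition state. A word on terms is needed for what stands behind these distances: by bond order is meant the Wiberg bond order in the IAO basis, by charge the IAO charge, at B3LYP-D3(BJ)/def2-SVP on the data set's geometries. The calculation gives a C3-C1 bond order of 0.44 at the transition state and a C6-C3 bond order of 0.44. On the shares of change: C3-C1 stands at 54% of its change in bond order, and C6-C3 stands at 41% of its change in bond order. The average over the pair is also available: on average the two forming and breaking bonds stand at 48% of their change in bond order. The two bonds of the skeleton within the ring show a C6-C2 bond order of 1.28 and a C2-C1 bond order of 1.19. The charges assigned by the calculation are 0.20 e on C3, -0.10 e on C6 and -0.07 e on C1.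

The question of height requires a convention: unless something else is named, an energy here is an electronic energy at B3LYP-D3/TZVP in the gas phase, and a barrier is counted from the reactant as the data set optimised it on its own. The saddle point and the energies, at B3LYP-D3/TZVP, come from the RGD1 data set, which assigned the saddle point to this reaction with a trained classifier and reports no path followed from it at a DFT level; ours, on the data set's geometries, are the bond orders and charges, at B3LYP-D3(BJ)/def2-SVP. The data set lists this step in the opposite direction: the side told here as the reactant is the one that it lists as the product, and the barrier told here is counted from the data set's own energies of the saddle point and of that side. For the migration the calculation gives a barrier in electronic energy at B3LYP-D3/TZVP in the gas phase (above the reactant as the data set optimised it on its own) that comes to 54.5 kcal/mol. Between the two sides it gives a reaction energy of -19.1 kcal/mol in electronic energy at B3LYP-D3/TZVP in the gas phase (between the molecules of the two sides, each as the data set optimised it on its own). For the back reaction it gives a 73.6 kcal/mol reverse barrier in electronic energy at B3LYP-D3/TZVP in the gas phase (above the product as the data set optimised it on its own).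

The verdicts can now be taken item by item. On the barrier: the blind forecast of 37.0 kcal/mol for the barrier in electronic energy at B3LYP-D3/TZVP in the gas phase (above the reactant as the data set optimised it on its own) lies 17.5 kcal/mol under the calculated value. On the character of the saddle point: the blind forecast that the transition state would be central holds: this is a central transition state. On the breaking bond: the blind forecast of 2.05 Å for C3-C1 at the transition state is 0.04 Å longer than the calculated value and counts as a hit. On the forming bond: the forecast of 2.20 Å for C6-C3 is 0.18 Å longer than the calculated value.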